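Question: which bonds change in the step `FC(F)(F)[C:9]#[N+:1][S-:7].CC[C:8](C1CC1)=[O:5]>>CC[C@@:8]1(C2CC2)[C:9](C(F)(F)F)=[N:1][S:7][O:5]1`, and where does that step stand in its class?

In `FC(F)(F)[C:9]#[N+:1][S-:7]`, C9 carries a trifluoromethyl group and is triply bonded to N1; N1 bears the positive formal charge and is joined to S7, which bears the negative one. The second molecule, `CC[C:8](C1CC1)=[O:5]`, is a ketone: its carbonyl carbon C8 carries an ethyl group and a cyclopropyl group and is doubly bonded to O5.

As drawn, from left to right, this step is a 1,3-dipolar cycloaddition of a nitrile sulfide to a carbonyl group. This way round is one of two ways in which these two partners could add; calculation alone does not settle which way such partners take in an experiment.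

The right-hand side holds a single molecule, `CC[C@@:8]1(C2CC2)[C:9](C(F)(F)F)=[N:1][S:7][O:5]1`, whose ring has five members: C8, C9, N1, S7 and O5. C9-C8 is a new bond and S7-O5 is the other new bond, so the two ends of the carbonyl group are tied to the two ends of the chain C9, N1, S7. No bond breaks. C8-O5 drops to a single bond, and C9-N1, triple on the left, is a double bond on the right. C8 now bears four different groups, the ethyl group, the cyclopropyl group, C9 and O5, and the drawing fixes its configuration. S7 is bonded to N1 and O5, each by a single bond, and the formal charges of the left-hand side are absent from the product.

Each reaction energy is taken between the separate, relaxed molecules of the two sides; the geometries come from B3LYP-D3(BJ)/def2-SVP and stay the same at both levels; the energies are electronic, in the gas phase. For this step the calculation gives a reaction energy of -18.7 kcal/mol at B3LYP-D3(BJ)/def2-SVP and of -30.7 kcal/mol at ωB97M-V/def2-TZVP; that is a shift of -12.0 kcal/mol. Within the class, over 63 counted steps, the median shift is -8.3 kcal/mol and eight of ten fall between -10.0 kcal/mol and -6.9 kcal/mol; not among those counted, this step lies under that span. Given a further step of the class, take 8.3 kcal/mol off its reaction energy at B3LYP-D3(BJ)/def2-SVP to estimate the one at ωB97M-V/def2-TZVP, usually to within 1.7 kcal/mol (how far that span reaches from its median); what the margin covers is the shift's spread among the counted steps, not the error of either level. For this step the rule yields -18.7 kcal/mol less 8.3 kcal/mol, that is -27.0 kcal/mol; the calculation at ωB97M-V/def2-TZVP has -30.7 kcal/mol, a gap of 3.7 kcal/mol, outside the margin.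

How often such an estimate holds was counted on some computed cases of the class; for further cases it may hold less often.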